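Which groups sit on or next to the reacting atoms? The reaction as drawn is `C[Si](C)(C)/[CH:8]=[CH:2]/[CH2:1][SiH:9](C)C>>C[Si](C)(C)[C@H:8]([SiH:9](C)C)[CH:2]=[CH2:1]`.

In the reactant, C8 and C2 are joined by a double bond, and each of the two carries one hydrogen. C8 also bears a trimethylsilyl group. C2 bears the methylene carbon C1, and C1 bears Si9, a silicon with one hydrogen and two methyl groups. The double bond is drawn trans: the trimethylsilyl group on C8 and the methylene C1 on C2 stand on opposite sides of it.

The step drawn here, read from left to right, is a 1,3-silyl shift of an allylsilane.

Which atom changes its partner, and between which carbons? That atom is Si9. It leaves C1 and arrives at C8, with its hydrogen and both methyl groups still on it. C2, the carbon between these two, keeps its hydrogen and forms no bond to silicon. The trimethylsilyl group stays on C8.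

Which bonds change? The Si9-C8 bond forms and the Si9-C1 bond breaks. C1-C2 rises to a double bond, and C2-C8 drops to a single bond.

What is new in the product, `[CH2:1]=[CH:2][C@@H:8]([SiH:9](C)C)[Si](C)(C)C`? Its double bond now lies at the end of the carbon chain, where C1 is a terminal methylene, and C2 and C1 make up a vinyl group. C8 is a stereocentre, drawn as one enantiomer, and bears four different groups: a hydrogen, the trimethylsilyl group, the dimethylsilyl group of Si9 and that vinyl group.

Barriers from the reactant at its lowest located minimum, in electronic energy, in the gas phase, on geometries optimised at B3LYP-D3(BJ)/def2-SVP.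

At B3LYP-D3(BJ)/def2-SVP this step's barrier is 48.4 kcal/mol, at ωB97M-V/def2-TZVP 46.7 kcal/mol: a move by -1.7 kcal/mol.

Eight of ten of the 135 steps of its class computed alike show a move between -2.7 kcal/mol and 0.0 kcal/mol, with a median of -1.4 kcal/mol: this step lies inside that span.

What to allow for on a next step of this class computed alike: 1.4 kcal/mol around the barrier at B3LYP-D3(BJ)/def2-SVP with the class's median added, as in eight of ten or more of these steps.

On this step itself 48.4 kcal/mol with the median added gives 47.0 kcal/mol, 0.3 kcal/mol from the 46.7 kcal/mol at ωB97M-V/def2-TZVP: within that allowance; with nothing added the two barriers lie 1.7 kcal/mol apart; this step is itself among the 135 steps counted.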